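In `CC(C)(C)S(=O)(=O)[N:1]=[S@@:8](C)[CH2:2][CH:6]=[CH2:5]>>CC(C)(C)S(=O)(=O)[N:1]([CH2:5][CH:6]=[CH2:2])[S:8]C`, S8 of the reactant carries a methyl group, the allyl chain through its methylene carbon C2, and N1 by a drawn double bond, while N1 also carries the tert-butylsulfonyl group. Along the chain, C2 is joined to C6, and C6 is double-bonded to the terminal methylene carbon C5, which is bonded to neither nitrogen nor sulfur. S8 is drawn as a stereocentre. The step drawn here, read from left to right, is a [2,3] rearrangement of an allyl sulfilimine to an N-allyl sulfenamide. The C2-S8 bond breaks, and the allyl chain leaves sulfur. The C5-N1 bond forms at the opposite end of the chain. C5-C6 drops to a single bond and C6-C2 rises to a double bond, making C2 the new terminal methylene. The bond between nitrogen and sulfur is drawn double on the left and single on the right. In the product, N1 bears the sulfonyl sulfur, S8 and C5, each by a single bond. S8 now bears N1 and the methyl group, with no stereocentre drawn. Both barriers are electronic energies in the gas phase, counted from the reactant at its lowest located minimum, on geometries from B3LYP-D3(BJ)/def2-SVP. This step's barrier reads 12.3 kcal/mol at B3LYP-D3(BJ)/def2-SVP and 15.4 kcal/mol at B3LYP-D3(BJ)/def2-TZVP, a move by +3.1 kcal/mol. In its class 70 steps are computed alike, median move +3.6 kcal/mol; eight of ten of those steps lie between +2.7 kcal/mol and +4.5 kcal/mol: this step lies inside that span. For a next step computed alike expect the barrier at B3LYP-D3(BJ)/def2-TZVP within 0.9 kcal/mol of its barrier at B3LYP-D3(BJ)/def2-SVP plus the class's median: of the steps counted, eight of ten or more bear that out. By themselves this step's two barriers differ by 3.1 kcal/mol; the median puts the sum at 15.9 kcal/mol, a distance of 0.5 kcal/mol: within the allowance. The 70 steps counted do not include this step.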